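`C/[N+:7]([CH2-:9])=[CH:8]/[C:1](C)=O.c1ccc([C:5]#[CH:10])nc1`

Question: what does exchanging the methoxy group on C5 for a 2-pyridyl group do to the barrier and to the transition state of this ring closure?

Both reactions start from the same molecule, `[CH2-:9]/[N+:7](C)=[CH:8]\[C:1](C)=[O:6]`. Its nitrogen N7 carries a methyl group, the methylene end C9 and the double bond to C8, and C8 carries the acetyl group through C1. The partner in both reactions is a terminal alkyne with its triple bond between C5 and C10, here `C#Cc1ccccn1` and `C#COC`. With the 2-pyridyl group the reaction is `C/[N+:7]([CH2-:9])=[CH:8]/[C:1](C)=O.c1ccc([C:5]#[CH:10])nc1>>C[N:7]1[CH2:9][C:5](c2ccccn2)=[CH:10][C@@H:8]1[C:1](C)=O`, and with the methoxy group it is `C/[N+:7]([CH2-:9])=[CH:8]/[C:1](C)=[O:6].CO[C:5]#[CH:10]>>CO[C:5]1=[CH:10][C@H:8]([C:1](C)=[O:6])[N:7](C)[CH2:9]1`. In both, C8-C10 forms and C9-C5 forms. The new ring in each drawn product has five atoms.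

What differs is the group on C5, an atom that gains a bond in the reaction. Its neighbour C10 gains the other new bond. How high is the barrier in each member? Which new bond answers to the exchange, the one on C5 or the one on C10? How evenly do the two bonds change, and where does each reaction end?

Energies come next, and the setting, unless another is named: electronic energy, ωB97M-V/def2-TZVP//B3LYP-D3(BJ)/def2-SVP, the gas phase; a barrier is measured from the separated molecules. With the group exchanged, going from the methoxy member to the 2-pyridyl member lowers the barrier in electronic energy above the separated molecules at ωB97M-V/def2-TZVP//B3LYP-D3(BJ)/def2-SVP in the gas phase by 2.4 kcal/mol, from 5.7 kcal/mol to 3.3 kcal/mol.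

Now the two transition states, bond by bond. The bond orders are of Wiberg's kind, in the IAO basis, at B3LYP-D3(BJ)/def2-SVP. How far has C9-C5 come, the bond to the atom that carries the group? The two members are about the same in the mean share of their change in bond order that the two forming bonds have made and the share of its change in bond order that C9-C5 has made, all at the transition state. The other new bond, C8-C10, sits one atom away from the group. The share of its change in bond order that C8-C10 has made at the transition state of the 2-pyridyl member, 23%, is larger than that at the transition state of the methoxy member, 16%.

How evenly do the two bonds change? The synchronicity at the transition state of the 2-pyridyl member, 0.97, is larger than that at the transition state of the methoxy member, 0.77. Within the 2-pyridyl member, C9-C5 and C8-C10 are about equally far along at the transition state of the 2-pyridyl member. As for the position on the path, the transition state is early in both members.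

Where does the step end? The reaction energy in electronic energy between the separate, relaxed molecules of the two sides at ωB97M-V/def2-TZVP//B3LYP-D3(BJ)/def2-SVP in the gas phase for the 2-pyridyl member, -75.0 kcal/mol, is higher than that for the methoxy member, -82.5 kcal/mol.

One further pair of barriers comes from the method of the geometries: the barrier in electronic energy above the separated molecules at B3LYP-D3(BJ)/def2-SVP in the gas phase for the methoxy member, 2.7 kcal/mol, is higher than that for the 2-pyridyl member, 0.2 kcal/mol.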